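`CC(=O)O/[CH:8]=[CH:5]/[CH:6]=[CH2:3].O=C/[CH:1]=[CH:4]/Cl`

Read the bonds to be made, C3-C1 and C8-C4, off the step as drawn: `CC(=O)O/[CH:8]=[CH:5]/[CH:6]=[CH2:3].O=C/[CH:1]=[CH:4]/Cl>>CC(=O)O[C@H:8]1[CH:5]=[CH:6][CH2:3][C@H:1](C=O)[C@H:4]1Cl`. As drawn, from left to right, this step is a Diels-Alder reaction.

What are you looking at on the left? One molecule, `[CH2:3]=[CH:6]/[CH:5]=[CH:8]/OC(C)=O`, is a chain of four carbons, C8, C5, C6 and C3, with the double bonds C8-C5 and C6-C3 joined by the single bond C6-C5. At one end, C8 carries an acetoxy group through its oxygen; at the other end, C3 is a methylene carbon. The other molecule, `O=C/[CH:1]=[CH:4]/Cl`, has the double bond C1-C4, with a formyl group on C1 and a chlorine atom on C4.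

And on the right? You find one molecule, `CC(=O)O[C@H:8]1[CH:5]=[CH:6][CH2:3][C@H:1](C=O)[C@H:4]1Cl`, a six-membered carbon ring that runs C8, C5, C6, C3, C1, C4. C8, with its acetoxy group, is now bonded to C4, with its chlorine; C1, with its formyl group, is now bonded to the methylene carbon C3. What is gone? C8-C5, C6-C3 and C1-C4 each drop to a single bond, while C6-C5 rises to a double bond, the one double bond of the ring. C8, C1 and C4 are each drawn as stereocentres with a defined configuration.

The comparison is of electronic energies in the gas phase; by reaction energy is meant the difference between the separate, relaxed molecules of the two sides; one set of geometries, optimised at B3LYP-D3(BJ)/def2-SVP, serves both levels. At B3LYP-D3(BJ)/def2-SVP this step's reaction energy is -43.3 kcal/mol; at B3LYP-D3(BJ)/def2-TZVP it is -34.5 kcal/mol: a shift of +8.8 kcal/mol. Within the class, over 4,069 counted steps, the shift has a median of +7.6 kcal/mol, eight of ten from +5.0 kcal/mol to +8.9 kcal/mol; this step, one of those counted, lies inside that span. Given a further step of the class, add 7.6 kcal/mol to the value at B3LYP-D3(BJ)/def2-SVP, and the result estimates its reaction energy at B3LYP-D3(BJ)/def2-TZVP; the margin is 2.6 kcal/mol, that span's farthest reach from its median; that margin is on the change of level alone. For this step the rule yields -43.3 kcal/mol plus 7.6 kcal/mol, that is -35.7 kcal/mol, against -34.5 kcal/mol at B3LYP-D3(BJ)/def2-TZVP; the difference, 1.2 kcal/mol, is inside the margin. This step's reaction energy is better taken from ωB97M-V/def2-TZVP, which on the same geometries gives -45.2 kcal/mol.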